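In the drawing of `COC[C@H:8](C)[C:5](=O)[N:2]=[N+:3]=[N-:7]`, two sets of groups sit at the reacting atoms. C8 is a stereocentre with four different substituents: a hydrogen, a methyl group, a methoxymethyl group and the carbonyl carbon C5. The methoxymethyl group is joined to C8 through its methylene carbon, and its ether oxygen stands one atom away from C8. C5 is double-bonded to its oxygen and singly bonded to C8 and to N2. N2 opens a chain of three nitrogens, N2, N3 and N7, the azide group, drawn with a formal positive charge on N3 and a formal negative charge on N7.

The reaction as drawn turns this one molecule into two products, `COC[C@H:8](C)[N:2]=[C:5]=O` and `[N:3]#[N:7]`. In this step C8 moves from C5 to N2: the C8-N2 bond forms, the C8-C5 bond breaks, and the N2-N3 bond breaks, with N3 and N7 leaving as dinitrogen. C5-N2 rises to a double bond. N3-N7, drawn as a double bond in the azide group, rises to a triple bond.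

In the organic product, N2 stands between C8 and C5, and C5 stands between N2 and its oxygen, with a double bond on each side: an isocyanate group. The oxygen stays on C5, and both products are drawn free of formal charges. The hydrogen, the methyl group and the methoxymethyl group all stay on C8, which now bears N2 in the place of C5, with the stereocentre drawn in the same sense.

As drawn, this reaction is a Curtius rearrangement; a card of that class is counted over 34 such reactions that we have computed ourselves, each with a path that joins its two ends; all of them start from an acyl azide in which a secondary carbon shifts (Curtius). The level is ωB97M-V/def2-TZVP//B3LYP-D3(BJ)/def2-SVP in the gas phase, the energies are electronic, and a barrier counts from the minimum at the reactant end of the path. On the card the middle eight tenths of the barriers run from 25.7 kcal/mol to 29.6 kcal/mol, around a median of 26.5 kcal/mol. As an estimate for a member left out, the median of the others has a mean absolute error of 1.1 kcal/mol; for 79% of the members it lies within two kcal/mol. This reaction's own estimate, made without it, is 26.6 kcal/mol. Computed for this reaction itself, the barrier is 26.5 kcal/mol. Against the card's middle eight tenths this barrier lies inside the span. The estimate came out 0.1 kcal/mol too high, a miss smaller than the card's mean error of 1.1 kcal/mol. At the saddle point, for C8-N2 the card's middle eight tenths run from 2.19 Å to 2.26 Å, the card's estimate is 2.20 Å, the calculated length 2.20 Å; for C8-C5 the card's middle eight tenths run from 1.60 Å to 1.64 Å, the card's estimate is 1.60 Å, the calculated length 1.60 Å; for N2-N3 the card's middle eight tenths run from 1.75 Å to 1.81 Å, the card's estimate is 1.79 Å, the calculated length 1.80 Å. Judged by how far the bond changes have come, the transition state is early.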